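On seeing `C#[C:3][CH:5](C)[CH2:1][C:2](C)=O>>C[CH:5]=[CH2:1].C#[C:3][C:2](C)=O`, the forecaster thought of an acetyl group walking from C1 to the alkyne carbon C3. What can be read from the drawing alone? C2-C1 and C3-C5 break, C2-C3 forms, and C5-C1 rises to a double bond, so propene leaves and the acetyl carbon C2 ends up on the alkyne. No hydrogen moves from one atom to another. The reacting atoms C1, C2, C3 and C5 form a ring of four atoms at the transition state.

What would such a step cost? The forecaster reasoned that two strong single bonds would have to stretch before the new bonds could repay anything. It judged a four-centre shift of carbon-carbon single bonds to be costly. The carbonyl on C2 should help somewhat by taking up density from the alkyne, and the methyl on C5 should help the growing double bond. C3 would have to stay close to linear and could bend toward C2 only with reluctance, which should add to the cost. The forecaster inferred a figure for the barrier from these costs.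

How long should the breaking bonds be at the top of the climb? The forecaster reasoned that both would be stretched, and it guessed a separate figure for each. And where should the transition state lie on the path? The forecaster assumed that bond breaking and bond making would be roughly balanced, and it judged that this would leave the transition state central.

Four things now need numbers, and each has to be taken on its own. Energies come first, and their convention has to be fixed before any of them can be read: barriers are counted from the minimum at the reactant end of the path; unless something else is named they are given in electronic energy, in the gas phase, at ωB97M-V/def2-TZVP//B3LYP-D3(BJ)/def2-SVP. What does the whole change cost? The calculation arrives at a 25.7 kcal/mol reaction energy in electronic energy between the minima at the two ends of the path at ωB97M-V/def2-TZVP//B3LYP-D3(BJ)/def2-SVP in the gas phase. That figure says nothing yet about the top of the path, so the next question is how high the climb is. The climb comes out as an 85.2 kcal/mol barrier in electronic energy above the minimum at the reactant end of the path at ωB97M-V/def2-TZVP//B3LYP-D3(BJ)/def2-SVP in the gas phase. The blind forecast of 62.0 kcal/mol for the barrier in electronic energy above the minimum at the reactant end of the path at ωB97M-V/def2-TZVP//B3LYP-D3(BJ)/def2-SVP in the gas phase came out 23.2 kcal/mol too low.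

Next comes the geometry, one bond at a time. What happens to the bond that holds the acetyl carbon? The optimised structures have C2-C1 measuring 1.53 Å at the reactant end of the path and C2-C1 measuring 1.69 Å at the transition state. The forecast of 2.15 Å for C2-C1 came out 0.46 Å too long. What of the other breaking bond? Here the path has C3-C5 measuring 1.47 Å at the reactant end of the path and C3-C5 measuring 2.05 Å at the transition state. The forecast of 2.05 Å for C3-C5 came out exactly right, which counts as a hit. The new bond also has to be located, and the computed path gives C2-C3 measuring 1.67 Å and C2-C3 measuring 1.46 Å at the product end of the path.

Lengths alone leave a question open: how far has each bond travelled in its electronic sense? By bond order is meant the Wiberg bond order in the IAO basis, by charge the IAO charge, at B3LYP-D3(BJ)/def2-SVP. Where does charge sit on the two carbons that part? The calculation has a charge of -0.09 e on C5 at the reactant end of the path and a charge of 0.06 e on C5 at the transition state, then a charge of -0.03 e on C3 at the reactant end of the path and a charge of -0.12 e on C3 at the transition state. The bonds themselves come next, with a C2-C3 bond order of 0.71, a C2-C1 bond order of 0.71 and a C3-C5 bond order of 0.33. The bond between C5 and C1 stands at a C5-C1 bond order of 1.16. How much of the journey does that represent? C2-C3 has covered 69% of the way to its product bond order. C2-C1 has covered 27% of the way to its product bond order. C3-C5 has covered 68% of the way to its product bond order. One figure remains to be asked for, the average over these bonds: the three forming and breaking bonds have made 55% of their change in bond order on average. The blind forecast that the transition state would be central holds: the saddle point is central.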